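`Cl[C:3]([CH:1]=[CH2:8])=[CH2:9].C/[CH:7]=[CH:5]/[N+](=O)[O-]`

Before any number is quoted, what has to happen to the atoms? Two bonds form: C8-C5 is a new bond and C9-C7 is a new bond, joining the diene `[CH2:8]=[CH:1][C:3](=[CH2:9])Cl` to its partner `C/[CH:7]=[CH:5]/[N+](=O)[O-]`. Within the diene, C8-C1 drops to a single bond and C3-C9 drops to a single bond, while C1-C3 rises to a double bond. In the nitro compound C5-C7 drops to a single bond. The product `C[C@H]1CC(Cl)=CC[C@@H]1[N+](=O)[O-]` is a ring of six atoms as drawn. At the saddle point the reacting atoms form a ring of six atoms, and its shape is endo.

How high is the climb to that saddle point, and from where is it counted? A convention has to be fixed before an answer means anything: energies are given in electronic energy at ωB97M-V/def2-TZVP//B3LYP-D3(BJ)/def2-SVP in the gas phase, unless something else is named, and a barrier is counted from the separated molecules. On these terms the calculation finds a barrier of 18.1 kcal/mol in electronic energy above the separated molecules at ωB97M-V/def2-TZVP//B3LYP-D3(BJ)/def2-SVP in the gas phase.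

Is the pair of separated molecules the only sensible starting point? With the other starting point, the same saddle point shows a barrier of 21.0 kcal/mol in electronic energy above the complex of the two partners at ωB97M-V/def2-TZVP//B3LYP-D3(BJ)/def2-SVP in the gas phase.

How far apart do the two zeros lie at the level that supplied the geometries? Here counted from the complex of the two partners the barrier in electronic energy at B3LYP-D3(BJ)/def2-SVP in the gas phase is 4.9 kcal/mol higher than counted from the separated molecules. One caution: in a basis of this size each partner borrows the other's basis functions once the two are close, which lowers the complex and the transition state by a few kcal/mol against the separated molecules (basis-set superposition).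

What does the choice of level do when the geometries stay fixed? Side by side, keeping the structures of the saddle point and of the minima on both sides as B3LYP-D3(BJ)/def2-SVP gave them, the barrier in electronic energy above the separated molecules in the gas phase is 11.4 kcal/mol at B3LYP-D3(BJ)/def2-SVP, 15.4 kcal/mol at B3LYP-D3(BJ)/def2-TZVP, 15.6 kcal/mol at ωB97X-D/def2-SVP and 18.1 kcal/mol at ωB97M-V/def2-TZVP. Against the geometry's own level, going from B3LYP-D3(BJ)/def2-SVP to B3LYP-D3(BJ)/def2-TZVP//B3LYP-D3(BJ)/def2-SVP, in electronic energy in the gas phase, raises the barrier, counted from the separated molecules, by 4.1 kcal/mol. Changing the functional alone, going from B3LYP-D3(BJ)/def2-SVP to ωB97X-D/def2-SVP//B3LYP-D3(BJ)/def2-SVP, in electronic energy in the gas phase, raises the barrier, counted from the separated molecules, by 4.3 kcal/mol.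

Does a surrounding medium alter the count? For the first medium, going from the gas phase to a conductor-like polarizable continuum model of toluene at B3LYP-D3(BJ)/def2-SVP, in electronic energy, moves the barrier, counted from the separated molecules, by 0.3 kcal/mol, which counts as about the same. For the second, going from the gas phase to a conductor-like polarizable continuum model of acetonitrile at B3LYP-D3(BJ)/def2-SVP, in electronic energy, moves the barrier, counted from the separated molecules, by 0.7 kcal/mol, which counts as about the same.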